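Reading the drawing first: `CC(C)[n:3]1[n:8][c:9](C)[o:4][c:1]1=O>>CC(C)[N-:3][N+:8]#[C:9]C.O=[C:1]=[O:4]`. N3 carries an isopropyl group, attached through its central carbon, C9 carries a methyl group, and C1 carries an oxygen outside the ring, as a carbonyl. The reactant is a single five-membered ring, and I go round it once: N3, N8, C9, O4, C1, then back to N3. That puts the two nitrogens next to each other, with O4 between C9 and C1, and the carbonyl carbon C1 between O4 and N3. No partner joins the molecule: one neutral ring goes in and two molecules come out. Two ring bonds break in this step: C9-O4 breaks, and N3-C1 breaks. C1 departs with O4 and the carbonyl oxygen as carbon dioxide, and C1-O4 rises to a double bond there. The other product is an open chain, in which C9-N8 is drawn as a triple bond, N8 bears a formal positive charge and N3 a formal negative one.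

We have computed 34 reactions of this reaction's class ourselves and counted them into a card (a summary in numbers, counted over reactions of one class); as drawn, each of them is a loss of carbon dioxide from a 1,3,4-oxadiazol-2(3H)-one to a nitrile imine; without exception they start from a 3-methyl-1,3,4-oxadiazol-2-one with a group at position 5, a 3-ethyl-1,3,4-oxadiazol-2-one with a carbon group at position 5, a 5-methyl or 5-phenyl-1,3,4-oxadiazol-2-one with a group on nitrogen 3, or a 5-methyl-3-phenyl-1,3,4-oxadiazol-2-one with a group in the meta position. All energies here are electronic, at ωB97M-V/def2-TZVP//B3LYP-D3(BJ)/def2-SVP in the gas phase, and a barrier is measured from the minimum at the reactant end of the path. The barriers on the card centre on a median of 58.8 kcal/mol and, for eight of ten, stay between 57.0 kcal/mol and 61.1 kcal/mol. The card's test on itself: each member is left out in turn and given the median of the others; the mean absolute error is 1.6 kcal/mol, and 79% of the estimates lie within two kcal/mol. Left out in its turn, this reaction is given 58.8 kcal/mol. Computed, this reaction's barrier comes to 59.9 kcal/mol. Held against the range that eight in ten of the card's barriers fill, this barrier lies inside it. The estimate missed by 1.1 kcal/mol, too low; that is smaller than the card's mean error of 1.6 kcal/mol. At the saddle point, for C9-O4 eight of ten of the card's reactions have 2.30 Å to 2.52 Å, the card estimates 2.47 Å, and the calculation gives 2.49 Å; for N3-C1 eight of ten of the card's reactions have 1.65 Å to 1.76 Å, the card estimates 1.67 Å, and the calculation gives 1.67 Å.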